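`Cl[C:8]([CH:6]=[CH2:3])=[CH2:7].C1CC[C:9](=[S:2])CC1`

How high is the barrier to making C7-C9 and C3-S2 in `Cl[C:8]([CH:6]=[CH2:3])=[CH2:7].C1CC[C:9](=[S:2])CC1>>Cl[C:8]1=[CH:6][CH2:3][S:2][C:9]2(CCCCC2)[CH2:7]1`? The step drawn here, read from left to right, is a hetero-Diels-Alder reaction of a diene with a thiocarbonyl compound. C7-C9 joins one terminus of the diene to the thiocarbonyl carbon, and C3-S2 joins the other terminus to the sulfur. The diene `[CH2:3]=[CH:6][C:8](=[CH2:7])Cl` is a chain of four carbons, C7, C8, C6 and C3, drawn with the double bonds C7-C8 and C6-C3 linked by the single bond C8-C6. C7 and C3 are methylene ends; C8 bears the chlorine and C6 one hydrogen. The partner `[S:2]=[C:9]1CCCCC1` is cyclohexanethione: C9 is a member of a six-membered carbon ring, flanked by two ring methylene groups, and carries S2 through a double bond. C7-C8 drops to a single bond, C6-C3 drops to a single bond, C9-S2 drops to a single bond, and C8-C6 rises to a double bond. New in `Cl[C:8]1=[CH:6][CH2:3][S:2][C:9]2(CCCCC2)[CH2:7]1` is a six-membered ring of C7, C8, C6, C3, S2 and C9, with the chlorine on the new double bond. C9 now bears S2 and C7 as a spiro centre shared with the cyclohexane ring, and S2 is a ring sulfur between C3 and C9. In the steps of this class two molecules meet at the saddle point; either barrier is a height above the separated molecules; energies, harmonic frequencies and geometries are from B3LYP-D3(BJ)/def2-SVP, gas phase. At absolute zero the vibrations still hold energy, the zero-point energy; its change up to the saddle point corrects the electronic barrier. A correction of +1.4 kcal/mol leads from this step's barrier of 6.3 kcal/mol in electronic energy to 7.7 kcal/mol with zero-point energy. +1.4 kcal/mol is the median correction over 148 of the class's steps, and +0.9 kcal/mol to +1.8 kcal/mol holds four in five of them; the step told here lies inside that range. The rule to carry over: electronic barrier plus 1.4 kcal/mol gives the barrier with zero-point energy, within 0.5 kcal/mol for at least four in five counted steps. 6.3 kcal/mol plus 1.4 kcal/mol makes 7.7 kcal/mol; computed: 7.7 kcal/mol; the gap, 0.0 kcal/mol, lies inside the margin.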